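`C[C:9]1=[CH:3]C[CH:2]=[CH:5]1.O=C[C:6](Cl)=[CH2:4]`

Notes to self on this cycloaddition. Bonds to make: C3-C6 forms and C2-C4 forms. No bond breaks outright. Inside the diene, C3-C9 drops to a single bond, C5-C2 drops to a single bond, and C9-C5 rises to a double bond. In the other partner, C6-C4 drops to a single bond.

The diene is `C[C:9]1=[CH:3]C[CH:2]=[CH:5]1`, a five-membered ring with a methyl group on C9. Its reacting ends are C3 and C2. The alkene partner is `O=C[C:6](Cl)=[CH2:4]`. Here C6 carries the chlorine and the aldehyde group, and C4 is the plain methylene end. The substituted carbon C6 therefore joins C3, the diene end next to the methyl-bearing C9, while C4 joins C2. The product is the bicycle `C[C:9]1=[CH:5][C@H:2]2C[C@@H:3]1[C@:6](Cl)(C=O)[CH2:4]2`.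

At the saddle point the reacting atoms C3, C9, C5, C2, C4 and C6 form a ring of six atoms. The arrangement is exo, and the alkene partner is s-cis. All geometries come from B3LYP-D3(BJ)/def2-SVP. The remaining levels are single points on those structures.

Questions for later use. How high is the barrier at the level of the geometries? What do the two remaining levels make of the same step? How far does each number stand from the starting one?

Convention for the energies: what follows is electronic energy at B3LYP-D3(BJ)/def2-SVP in the gas phase wherever nothing else is named, with each barrier counted from the separated molecules. For the barrier, with the saddle point and the minima on both sides kept as optimised at B3LYP-D3(BJ)/def2-SVP, the barrier in electronic energy above the separated molecules in the gas phase comes to 2.6 kcal/mol at B3LYP-D3(BJ)/def2-SVP, 6.2 kcal/mol at M06-2X/6-31G(d) and 8.9 kcal/mol at ωB97X-D/6-311+G(d,p).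

Now the energy of the whole step, one level per sentence. The geometry's own level yields a reaction energy of -30.7 kcal/mol in electronic energy between the separate, relaxed molecules of the two sides at B3LYP-D3(BJ)/def2-SVP in the gas phase. Next comes a reaction energy of -36.1 kcal/mol in electronic energy between the separate, relaxed molecules of the two sides at M06-2X/6-31G(d)//B3LYP-D3(BJ)/def2-SVP in the gas phase. The third value is a reaction energy of -32.6 kcal/mol in electronic energy between the separate, relaxed molecules of the two sides at ωB97X-D/6-311+G(d,p)//B3LYP-D3(BJ)/def2-SVP in the gas phase.

Then the shifts of the barrier, same order of levels. In electronic energy in the gas phase, the change from B3LYP-D3(BJ)/def2-SVP to M06-2X/6-31G(d)//B3LYP-D3(BJ)/def2-SVP raises the barrier, counted from the separated molecules, by 3.7 kcal/mol. In electronic energy in the gas phase, the change from B3LYP-D3(BJ)/def2-SVP to ωB97X-D/6-311+G(d,p)//B3LYP-D3(BJ)/def2-SVP raises the barrier, counted from the separated molecules, by 6.4 kcal/mol.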